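`O=[C:5]=[C:3](F)F.COC(C[C:9]#[CH:2])OC`

Two new bonds have to be made, C3-C2 and C5-C9, in `O=[C:5]=[C:3](F)F.COC(C[C:9]#[CH:2])OC>>COC(C[C:9]1=[CH:2][C:3](F)(F)[C:5]1=O)OC`. C3 carries the two fluorine atoms, and C5 is the carbonyl carbon attached to it. C2 is the terminal alkyne carbon, and C9 bears the chain that ends in a carbon with two methoxy groups. C3-C5 drops to a single bond, and C9-C2, drawn triple on the left, is drawn double on the right. The drawn product holds a ring of four carbon atoms. As drawn, from left to right, this step is a [2+2] cycloaddition of a ketene with an alkyne to a cyclobutenone. How high is the barrier of this step? In which kind of energy is it told, and from which starting point is the count taken?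

The count needs a convention: here the level is ωB97M-V/def2-TZVP//B3LYP-D3(BJ)/def2-SVP in the gas phase, energies are told in electronic energy and a barrier is measured from the separated molecules, save where something else is named. On that footing the step has a 6.8 kcal/mol barrier at ωB97M-V/def2-TZVP//B3LYP-D3(BJ)/def2-SVP in the gas phase, in electronic energy, above the separated molecules. Zero-point energy is the next kind, and with it the step shows a 7.3 kcal/mol barrier at ωB97M-V/def2-TZVP//B3LYP-D3(BJ)/def2-SVP in the gas phase, in electronic energy with zero-point energy, above the separated molecules. Enthalpy comes after that, with a 6.9 kcal/mol barrier at ωB97M-V/def2-TZVP//B3LYP-D3(BJ)/def2-SVP in the gas phase, in enthalpy, above the separated molecules. Free energy is the next kind, and there the step has a 19.3 kcal/mol barrier at ωB97M-V/def2-TZVP//B3LYP-D3(BJ)/def2-SVP in the gas phase, in free energy (harmonic, 1 atm), above the separated molecules. Going from electronic energy to free energy (harmonic, 1 atm) at B3LYP-D3(BJ)/def2-SVP in the gas phase raises the barrier, counted from the separated molecules, by 12.5 kcal/mol. The treatment of low modes after Grimme gives each vibration an entropy between that of a harmonic oscillator and that of a free rotor, closer to the rotor the softer the vibration, and it leaves zero-point energy and enthalpy harmonic. With that treatment the step shows a 20.3 kcal/mol barrier at ωB97M-V/def2-TZVP//B3LYP-D3(BJ)/def2-SVP in the gas phase, in free energy (low modes after Grimme, 1 atm), above the separated molecules. The standard state is the remaining variable, with a 17.4 kcal/mol barrier at ωB97M-V/def2-TZVP//B3LYP-D3(BJ)/def2-SVP in the gas phase, in free energy (harmonic, 1 M), above the separated molecules and an 18.4 kcal/mol barrier at ωB97M-V/def2-TZVP//B3LYP-D3(BJ)/def2-SVP in the gas phase, in free energy (low modes after Grimme, 1 M), above the separated molecules.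

Where does the count begin? The two partners form a complex at the reactant end of the path, and that minimum is a starting point of its own. Counted from there, the step has a 10.2 kcal/mol barrier at ωB97M-V/def2-TZVP//B3LYP-D3(BJ)/def2-SVP in the gas phase, in electronic energy, above the complex of the two partners. Counted from the complex of the two partners the barrier in electronic energy at B3LYP-D3(BJ)/def2-SVP in the gas phase is 5.6 kcal/mol higher than counted from the separated molecules. One caution: in a basis of this size each partner borrows the other's basis functions once the two are close, which lowers the complex and the transition state by a few kcal/mol against the separated molecules (basis-set superposition). Free energy from that complex gives a 13.7 kcal/mol barrier at ωB97M-V/def2-TZVP//B3LYP-D3(BJ)/def2-SVP in the gas phase, in free energy (harmonic, 1 atm), above the complex of the two partners, and the low modes after Grimme give a 12.1 kcal/mol barrier at ωB97M-V/def2-TZVP//B3LYP-D3(BJ)/def2-SVP in the gas phase, in free energy (low modes after Grimme, 1 M), above the complex of the two partners.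

Where does the step lead? The path ends with a reaction energy of -69.3 kcal/mol at B3LYP-D3(BJ)/def2-SVP in the gas phase, in electronic energy, between the minima at the two ends of the path. The step has a reaction energy of -71.2 kcal/mol at ωB97M-V/def2-TZVP//B3LYP-D3(BJ)/def2-SVP in the gas phase, in electronic energy, between the minima at the two ends of the path.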